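Notes on `N[C:6]1=[N:3][O:7][C:2](=O)C1>>N[C@@:6]12C[C:2](=O)[N:3]1[O:7]2`: an amino group sits on C6, a carbonyl oxygen sits on C2, and one methylene group links those two carbons.

What changes in this step is this: a carbon-nitrogen bond forms, a carbon-oxygen bond forms, a carbon-oxygen bond breaks and a carbon-nitrogen double bond becomes a single bond; the class of this step holds steps that start from one molecule, taken from a public data set and computed anew, that share one pattern of such changes with it.

In the steps of one class the same bonds change and the same ones share an atom; the members have at most 9 non-hydrogen atoms.

The reactant is one molecule with a single ring of five atoms: C6, N3, O7, C2 and the methylene carbon. C6 carries the amino group and its double bond to N3. N3 has no hydrogen and is bonded to O7, and O7 closes the path to the carbonyl carbon C2. At C2, the bond C2-O7 breaks and C2-N3 forms, which moves the ring attachment of the carbonyl carbon from oxygen to nitrogen. At C6, C6-O7 forms and C6-N3 drops to a single bond.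

The product is bicyclic. One new ring has four atoms, C2, N3, C6 and the methylene carbon, with the carbonyl inside it, and the other new ring has three atoms, C6, N3 and O7. The two rings share C6 and N3. C6 is now a drawn stereocentre bearing the amino group, the methylene carbon, N3 and O7. N3 bears C2, C6 and O7, all through single bonds, and O7 bears N3 and C6.

B3LYP-D3(BJ)/def2-SVP, gas phase, for energies, geometries and harmonic frequencies alike; in this class one molecule passes through the saddle point, and both barriers count from the minimum at the reactant end of the path.

No vibration is ever at rest; what all of them keep at absolute zero is the zero-point energy, and its change enters the barrier.

For this step the calculation gives 82.0 kcal/mol in electronic energy and 80.1 kcal/mol with zero-point energy: its correction is -1.9 kcal/mol.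

In the 64 steps counted for this class the median correction is -2.2 kcal/mol, four in five from -3.2 kcal/mol to -1.3 kcal/mol; this step's correction lies inside that range.

To estimate a further step of this class, take 2.2 kcal/mol off its electronic barrier and expect to be within 1.0 kcal/mol, as for at least four in five counted steps.

For this step the median correction gives 79.8 kcal/mol, the computed barrier 80.1 kcal/mol: a gap of 0.3 kcal/mol, inside the margin.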